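`C[CH2:3][C@H:6](C=O)[N+:9](C)(C)[O-:1]`

H3-O1 forms, H3-C3 breaks and C6-N9 breaks, where H3 is a hydrogen that starts on C3, and the other labels stand on the atoms of the reaction as drawn: `C[CH2:3][C@H:6](C=O)[N+:9](C)(C)[O-:1]>>C/[CH:3]=[CH:6]/C=O.C[N:9](C)[OH:1]`. The step drawn here, read from left to right, is a Cope elimination.

The reactant, `C[CH2:3][C@H:6](C=O)[N+:9](C)(C)[O-:1]`, is an amine oxide. N9 carries two methyl groups, O1 and C6, and the drawn structure places a formal positive charge on N9 and a formal negative charge on O1. C6 is a stereocentre: besides N9 it bears one hydrogen, a formyl group and C3. C3 is a methylene carbon, bonded to C6, to H3, to a second hydrogen and to a terminal methyl group. O1 and H3 have no bond to each other in the reactant; along the skeleton, the atoms N9, C6 and C3 stand between them. The formyl group and the two methyl groups on N9 are spectators in the drawn change, with none of their bonds on the list.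

H3-C3 breaks and C6-N9 breaks, so the step takes one molecule to two. One of the two is `C/[CH:3]=[CH:6]/C=O`, an aldehyde in which C3-C6 rises to a double bond, drawn trans: C3 now bears the methyl group and one hydrogen, and C6 bears the formyl group and one hydrogen. The other is `C[N:9](C)[OH:1]`, a hydroxylamine with its new bond H3-O1; N9 keeps its two methyl groups and its bond to O1, and both atoms now stand without formal charge.

Geometries from B3LYP-D3(BJ)/def2-SVP; on them electronic energies in the gas phase, barriers from the reactant at its lowest located minimum. The barrier of this step: 10.5 kcal/mol at B3LYP-D3(BJ)/def2-SVP; 13.4 kcal/mol at B3LYP-D3(BJ)/def2-TZVP; the move, +2.9 kcal/mol. For that change the class's median is +2.9 kcal/mol over 58 steps computed alike; eight of ten lie between +1.7 kcal/mol and +3.7 kcal/mol; this step lies inside that span. In eight of ten or more of these steps the class's median, added to the barrier at B3LYP-D3(BJ)/def2-SVP, gave the barrier at B3LYP-D3(BJ)/def2-TZVP to within 1.2 kcal/mol: on a next step of the class computed alike allow for that much. Held against this step: the sum, 13.4 kcal/mol, lies 0.0 kcal/mol from the barrier at B3LYP-D3(BJ)/def2-TZVP, 13.4 kcal/mol: inside the allowance. On the same geometries the more reliable ωB97M-V/def2-TZVP gives this step a barrier of 23.8 kcal/mol.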